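`C[C:6]#[N+:8][CH-:1][C:4](F)=[CH2:9]>>C[C:6]1=[N:8][CH:1]=[C:4](F)[CH2:9]1`

`C[C:6]#[N+:8][CH-:1][C:4](C(F)(F)F)=[CH2:9]>>C[C:6]1=[N:8][CH:1]=[C:4](C(F)(F)F)[CH2:9]1`

One class holds both reactions shown: taken from left to right as drawn, either one is a 1,5-electrocyclisation of a C-vinyl nitrile ylide.

The fluoro member and the trifluoromethyl member share one chain of atoms, C6, N8, C1, C4 and C9, with a methyl group on C6. On the left-hand side of each reaction stands an open-chain molecule: C6 is triply bonded to N8, N8 carries a formal positive charge, C1 carries a formal negative charge, and C4 is doubly bonded to the methylene end C9. On the right-hand side stands a neutral five-membered ring made of those five atoms. The right-hand side has one bond that the left-hand side lacks: C6-C9, the new bond that closes the ring. Every connection of the left-hand side remains on the right-hand side. C6-N8 is a double bond on the right-hand side, C1-C4 rises to a double bond, and C4-C9 drops to a single bond. Both formal charges are gone. The one changed group stands on C4 on both sides: a fluorine atom in the fluoro member, and a trifluoromethyl group, attached through its carbon, in the trifluoromethyl member. C4 is itself an atom whose bonds change, as an end of C1-C4 and of C4-C9, and it stands next to C9, one end of the new bond.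

The four numbers rest on the structures optimised at B3LYP-D3(BJ)/def2-SVP, on which the harmonic frequencies are computed at the same level; one definition serves both members: right-hand side less left-hand side, taken between the reactant and the product, each at its lowest located minimum; lower means more negative or less positive, and a lower member is named only where the two differ by more than 1.0 kcal/mol; what is compared throughout is the reaction energy at B3LYP-D3(BJ)/def2-SVP in the gas phase; the conditions behind a free energy are an ideal gas at 1 atm for each molecule, and 298.15 K. In electronic energy the fluoro member shows a reaction energy of -36.7 kcal/mol, the trifluoromethyl member one of -42.5 kcal/mol: a difference of 5.8 kcal/mol, and the trifluoromethyl member lies lower. In free energy, -33.0 kcal/mol is computed as the reaction energy of the fluoro member, -39.3 kcal/mol as that of the trifluoromethyl member: a difference of 6.3 kcal/mol, and the trifluoromethyl member lies lower. The difference, the trifluoromethyl member's reaction energy less the fluoro member's, is what a formal exchange would cost or give: the trifluoromethyl member's reaction forwards together with the fluoro member's backwards. On going from electronic energy to free energy the reaction energy of the fluoro member shifts by +3.7 kcal/mol, the one of the trifluoromethyl member by +3.2 kcal/mol; the difference was -5.8 kcal/mol and becomes -6.3 kcal/mol: a change of 0.5 kcal/mol. For this class the count runs over 121 pairs, which draw on 108 reactions: the median sizes are 3.9 kcal/mol for the shift of a reaction energy and 0.7 kcal/mol for the change of a difference; in eight pairs out of ten the change stays at 1.1 kcal/mol or less; a lower member can be named in electronic energy in 82 pairs: in free energy the same member is lower in 79, the other in none, and the call is too close in 3; the pairs counted for the class include this pair. For a pair of the class that was not counted, the difference in free energy can be put equal to the one in electronic energy, a rule that is off by 1.1 kcal/mol or less eight times out of ten; the lower member stays the lower in 79 of 82 pairs that can be ranked; one reaction energy alone shifts by 3.9 kcal/mol in the median, at least double the 0.7 kcal/mol of a difference; the 1.1 kcal/mol reflects how the differences scatter, not how accurate the harmonic treatment is. In this pair the difference changes by 0.5 kcal/mol, within the rule's 1.1 kcal/mol; the trifluoromethyl member stays the lower member, in electronic energy and in free energy.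

How often such an estimate holds was counted on some computed cases of the class; for further cases it may hold less often.

On the same geometries the more reliable ωB97M-V/def2-TZVP gives electronic reaction energies of -45.7 kcal/mol for the fluoro member and -52.3 kcal/mol for the trifluoromethyl member.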